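`C[O:2][C:7](=O)[NH:9][CH2:4]O`

Notes to self on the bond bookkeeping: C4-O2 forms, while C4-N9 breaks and C7-O2 breaks. The starting molecule is `C[O:2][C:7](=O)[NH:9][CH2:4]O`. In it the methoxy oxygen O2 is bonded to the carbonyl carbon C7, C7 is bonded to N9, and N9 carries the hydroxymethyl carbon C4. The products are `C[O:2][CH2:4]O` and `O=[C:7]=[NH:9]`. So the methylene carbon C4 changes partner from nitrogen to the methoxy oxygen, and the fragment made of C7, its carbonyl oxygen and N9 leaves as a molecule of its own. N9-C7 is drawn single in the reactant and double in the product, so N9-C7 rises to a double bond.

At the saddle point the reacting atoms O2, C7, N9 and C4 form a ring of four atoms. All three stationary structures, the saddle point and the minima on its two sides, were optimised at B3LYP-D3(BJ)/def2-SVP; every other level is a single point on those structures.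

Questions to keep open. How high is the barrier of this four-atom exchange at the level of the geometries? What do the other three levels give for it? How endothermic is the fragmentation at each level?

Convention for the energies: what follows is electronic energy at B3LYP-D3(BJ)/def2-SVP in the gas phase wherever nothing else is named, with each barrier counted from the minimum at the reactant end of the path.

Barriers come next, in the order of the level names. For the climb to the saddle point, with the saddle point and the minima on both sides kept as optimised at B3LYP-D3(BJ)/def2-SVP, the barrier in electronic energy above the minimum at the reactant end of the path in the gas phase comes to 81.0 kcal/mol at B3LYP-D3(BJ)/def2-SVP, 81.8 kcal/mol at B3LYP/def2-SVP, 85.8 kcal/mol at M06-2X/def2-TZVP and 83.2 kcal/mol at ωB97M-V/def2-TZVP.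

Now the reaction energies, same order. At the level of the geometries the calculation finds a reaction energy in electronic energy between the minima at the two ends of the path at B3LYP-D3(BJ)/def2-SVP in the gas phase that comes to 24.4 kcal/mol. The next single point yields a reaction energy in electronic energy between the minima at the two ends of the path at B3LYP/def2-SVP//B3LYP-D3(BJ)/def2-SVP in the gas phase that comes to 23.4 kcal/mol. Then comes a reaction energy in electronic energy between the minima at the two ends of the path at M06-2X/def2-TZVP//B3LYP-D3(BJ)/def2-SVP in the gas phase that comes to 23.0 kcal/mol. The remaining level has a reaction energy in electronic energy between the minima at the two ends of the path at ωB97M-V/def2-TZVP//B3LYP-D3(BJ)/def2-SVP in the gas phase that comes to 23.0 kcal/mol.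

Finally the shifts of the barrier against the geometries' own level. In electronic energy in the gas phase, the change from B3LYP-D3(BJ)/def2-SVP to B3LYP/def2-SVP//B3LYP-D3(BJ)/def2-SVP moves the barrier, counted from the minimum at the reactant end of the path, by 0.7 kcal/mol, which counts as about the same. In electronic energy in the gas phase, the change from B3LYP-D3(BJ)/def2-SVP to M06-2X/def2-TZVP//B3LYP-D3(BJ)/def2-SVP raises the barrier, counted from the minimum at the reactant end of the path, by 4.8 kcal/mol. In electronic energy in the gas phase, the change from B3LYP-D3(BJ)/def2-SVP to ωB97M-V/def2-TZVP//B3LYP-D3(BJ)/def2-SVP raises the barrier, counted from the minimum at the reactant end of the path, by 2.2 kcal/mol.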